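`c1ccc(-c2cn[c:2]([N:5]=[N+:1]=[N-:9])[n:8]c2)cc1`

The reactant carries two groups on a ring of six atoms, four of them carbon and two of them nitrogen. One group is a phenyl ring, which stands on the carbon opposite C2. The other is an azide chain of three nitrogens in a row, held on C2 through N5. N1 stands in the middle of that chain with a formal positive charge, and N9 stands at its free end with a formal negative charge. As drawn, N5 is doubly bonded to N1, and N1 is doubly bonded to N9. The ring nitrogen N8 is a direct neighbour of C2, so the carbon that holds the chain has a ring nitrogen right beside it.

The reaction as drawn is `c1ccc(-c2cn[c:2]([N:5]=[N+:1]=[N-:9])[n:8]c2)cc1>>c1ccc(-c2cn[c:2]3[n:5][n:1][n:9][n:8]3c2)cc1`.

The step drawn here, read from left to right, is an azide-tetrazole ring closure.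

On the right, N9 is bonded to N8, so a new ring closes. The new ring of the drawn product has five members, four nitrogen and one carbon, and it shares an edge with the ring of six. N8-N9 is the one bond that forms, and no bond is drawn as broken. The phenyl group appears unchanged on both sides.

That leaves several things open. Does the path pass through any stop between open chain and closed ring? Where on the path does the transition state lie? How high is it? And how far has the new bond come there?

How many stages does the path have? The path has a single stage.

The thing to watch from here on is the span between N8 and N9, in length and in bond order. By bond order is meant the Wiberg bond order in the IAO basis, by charge the IAO charge. What follows is electronic energy at B3LYP-D3(BJ)/def2-SVP in the gas phase wherever nothing else is named, with each barrier counted from the minimum at the reactant end of the path.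

Where, then, is the transition state? The transition state lies at 49% of the stretch of the path in which the bonds change. The place to look is the gap between the ring nitrogen N8 and the free end of the chain: 49% into the stretch of the path in which the bonds change, the electronic energy at B3LYP-D3(BJ)/def2-SVP in the gas phase stands at 24.8 kcal/mol above the minimum at the reactant end of the path; N8-N9 is 1.94 Å long (bond order 0.48).

How high is the climb? The calculation finds a barrier of 24.8 kcal/mol in electronic energy above the minimum at the reactant end of the path at B3LYP-D3(BJ)/def2-SVP in the gas phase. Beside it stands a barrier of 24.0 kcal/mol in electronic energy above the minimum at the reactant end of the path at ωB97M-V/def2-TZVP//B3LYP-D3(BJ)/def2-SVP in the gas phase.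

How does the position of this saddle point read against the bond changes? Judged by how far the bond changes have come, the transition state is early.

And where on the stretch does the new bond pass its own midpoint? N8-N9 reaches half of its change at 59% of the stretch of the path in which the bonds change.

The eye now moves on towards the far edge of the stretch, to the same span between N8 and N9.

96% into the stretch of the path in which the bonds change, the electronic energy at B3LYP-D3(BJ)/def2-SVP in the gas phase stands at 11.1 kcal/mol above the minimum at the reactant end of the path; N8-N9 is 1.44 Å long (bond order 1.09).

At 96% of that stretch the path is not yet at its end: the energy there lies 5.0 kcal/mol above the minimum at the product end of the path. The step has a reaction energy of 6.1 kcal/mol in electronic energy between the minima at the two ends of the path at B3LYP-D3(BJ)/def2-SVP in the gas phase.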